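Note to self, substituents at the reacting atoms, straight off the drawing: `Fc1ccccc1[C@:8]12O[C@H:1]([CH:2]=[CH:9]1)[C:4](C(F)(F)F)=[C:6]2C(F)(F)F>>Fc1ccccc1-[c:8]1o[cH:1][cH:2][cH:9]1.FC(F)(F)[C:4]#[C:6]C(F)(F)F`. C8 carries a benzene ring, and that ring has one fluorine, on the ring carbon next to the carbon bonded to C8. C8 has no hydrogen. C1 carries one hydrogen. The unlabelled oxygen links C8 and C1, which are the two bridgehead atoms of the bicycle, and what separates them as drawn is aryl group on one, hydrogen on the other. C4 and C6 are joined by a double bond, and each of them carries a trifluoromethyl group. C4 is bonded to C1 and C6 is bonded to C8, so each trifluoromethyl group sits one atom away from a bridgehead. C2 and C9 are joined by the other double bond, and each of them carries one hydrogen. C2 is bonded to C1 and C9 is bonded to C8. Neighbours of the aryl-bearing C8, then: the oxygen, C9 with its hydrogen, and C6 with its trifluoromethyl group.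

As drawn, from left to right, this step is a retro-Diels-Alder loss of an alkyne from a 7-oxanorbornadiene to a furan.

Now the bookkeeping, atom by atom. The reactant holds a six-membered carbon ring running C8, C9, C2, C1, C4, C6, and two five-membered rings that share the oxygen. Two bonds break: C8-C6 and C1-C4. No bond forms between atoms that were unconnected. The remaining changes are changes of order. C8-C9 rises to a double bond. C2-C1 rises to a double bond. C9-C2 drops to a single bond. C4-C6 rises to a triple bond. The oxygen stays bonded to C8 and to C1, and the five-membered ring of the oxygen, C8, C9, C2 and C1 stays whole and becomes the furan `Fc1ccccc1-[c:8]1[cH:9][cH:2][cH:1]o1`. The aryl group stays on C8, now a furan carbon next to the oxygen, and C1 keeps its hydrogen. C4 and C6 leave as the alkyne `FC(F)(F)C#CC(F)(F)F`, with one trifluoromethyl group on each end.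

A bond's progress is the share made of its change in Wiberg bond order from end to end of the path; the energies, electronic, in the gas phase, at B3LYP-D3(BJ)/def2-SVP, count from the minimum at the reactant end of the path. 28.1 kcal/mol up to the saddle point, +11.1 kcal/mol from end to end of the path. The saddle point in numbers: C8-C6 2.35 Å (bond order 0.27) and C1-C4 2.02 Å (bond order 0.44). On the mean the two breaking bonds have come 62% of their way at the saddle point; the 90 steps of its class computed alike show a median of 60%, eight of ten between 59% and 62%: this step lies at the upper edge of that span, within a point of its end. Halved at the median of their reaction energies, +11.2 kcal/mol, these steps show a median of 60% at the saddle points of the less uphill half and of 61% in the other half: within a point of each other: in this class the two halves do not part; this step is of the less uphill half. From class to class: of the 87 classes computed alike, the third whose median reaction energies are the most downhill (-107.9 kcal/mol to -31.5 kcal/mol) has its classes' saddle points at a median of 27%, the middle third 39%, the third at the uphill end (-9.5 kcal/mol to +39.7 kcal/mol) 51%; this step's class, at +11.2 kcal/mol, is of the last third; for related steps textbooks know this direction, the more downhill the earlier the saddle point, as the Hammond postulate. Eight of ten or more of the steps of this step's class keep within 2 points of its median; allow for as much on a next step of the class. On the same geometries the more reliable ωB97M-V/def2-TZVP gives this step a barrier of 35.2 kcal/mol and a reaction energy of +17.1 kcal/mol. At ωB97M-V/def2-TZVP the median reaction energy for this step's class would be about +14 kcal/mol in place of +11.2 kcal/mol.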